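Notes for later on this step: `c1c2c(sc(n2)C(/[CH:2]=[CH:4]/c2cccc(c2)Cl)=O)ccc1.[CH:3]1[CH:6]=[CH:8]C[CH:5]=1.N(c1cc(C(F)(F)F)cc(c1)C(F)(F)F)C(Nc1cc(cc(c1)C(F)(F)F)C(F)(F)F)=S>>[CH:6]1[C@@H:8]2C[C@@H:5]([C@@H:4](c3cccc(c3)Cl)[C@@H:2]2C(c2sc3c(n2)cccc3)=O)[CH:3]=1.FC(F)(F)c1cc(NC(=S)Nc2cc(C(F)(F)F)cc(C(F)(F)F)c2)cc(c1)C(F)(F)F`

On first sight of these structures the forecaster thought that the diaryl thiourea would be a catalyst, since it stayed unchanged overall. The forecaster saw the drawings, the changing bonds, the method and what was asked, but no number. The thiourea was expected to bind the carbonyl oxygen and perhaps the benzothiazole nitrogen, and that should pull electron density out of the enone. The forecaster reasoned that the largest acceptor coefficient lay on C4 and that C5 of the diene should attack there. Charge would then collect at C2 and the carbonyl, where the thiourea could stabilise it. So C4-C5 should be clearly shorter than C2-C8 at the transition state. The aryl group on C4 might moderate this by conjugating with the alkene, but the forecaster judged that the carbonyl polarization should outweigh it. A marked gap between the two lengths was expected.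

For the barrier, the forecaster argued that cyclopentadiene is a reactive diene locked in the right shape and that the activated enone should lower the cost. Against that, it reasoned that the alkene would give up its styryl conjugation. The forecaster concluded with a single figure for the barrier after balancing these effects.

Now the structures themselves. In the substrate C2 and C4 are the alkene carbons, with the carbonyl on C2 and the chlorophenyl ring on C4. In the cyclopentadiene C5 and C8 are the ends of the diene. In the product C4-C5 and C2-C8 are new bonds, C2-C4, C5-C3 and C6-C8 drop to single bonds, and C3-C6 turns into a double bond.

As drawn, the step is a Diels-Alder reaction of an unsaturated carbonyl compound with a thiourea beside it.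

The structures and energies were produced by the neural network potential OrbMol v2. The potential approximates ωB97M-V/def2-TZVPD. Geometries and energies both carry a correction from a small network taught on similar steps at the potential's target DFT level.

Values are gas-phase electronic energy, counted from the reactant-side minimum; at the start of the path the molecules lie together as one complex.

Overall the step comes out at a reaction energy of -17.1 kcal/mol, between the minima at either end, with the products together as one complex. And how high is the climb? The computation gives an activation barrier of 17.3 kcal/mol. The blind guess of 15.0 kcal/mol for the barrier turned out 2.3 kcal/mol too low. The start is one located arrangement of the partners, in one conformer, which need not be the lowest.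

Next, the saddle point itself. The Wiberg bond orders were computed with GFN2-xTB. Among the bonds of the diene and the alkene, the saddle point has C2-C4 with a bond order of 1.36 at the transition state, C5-C3 with a bond order of 1.39 and C3-C6 with a bond order of 1.40. The list goes on with C6-C8 with a bond order of 1.51. The two new bonds show C4-C5 with a bond order of 0.43 and C2-C8 with a bond order of 0.18.

Then the lengths. The computed saddle point shows C4-C5 at 2.02 Å at the saddle point, against C4-C5 at 1.57 Å at the product end. The blind guess of 2.08 Å for C4-C5 at the transition state ended up 0.06 Å too long.

The other new bond shows C2-C8 measuring 2.47 Å at the saddle point, against C2-C8 at 1.58 Å at the end of the path. The blind guess of 2.62 Å for C2-C8 at the saddle came out 0.15 Å too long. Not drawn is a hydrogen bond at all three points, from a hydrogen on nitrogen of the diaryl thiourea to a carbonyl oxygen. Not drawn is a hydrogen bond at all three points, from another hydrogen on nitrogen of the diaryl thiourea to a carbonyl oxygen. The carbonyl group on the alkene lies under the diene (endo), and the other approach is not told here.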